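On seeing `C/[N:8]=[C:5](\C)[O:3][C:4](=O)CC#N>>C[N:8]([C:5](C)=[O:3])[C:4](=O)CC#N`, the forecaster thought at once of an acyl transfer from oxygen to nitrogen. As drawn, from left to right, this step is a Mumm rearrangement.

In the reactant the atoms N8, C5, O3 and C4 stand in an unbroken chain. N8 carries a methyl group and a double bond to C5, C5 carries a second methyl group and O3, and O3 leads to the carbonyl carbon C4, which bears the cyanomethyl group. In the product N8 has three carbon neighbours, namely its methyl group, C5 and C4, and O3 is bonded to C5 alone as a carbonyl oxygen. So N8-C4 forms and O3-C4 breaks, while C5-O3 rises to a double bond and C5-N8 drops to a single bond.

The forecaster reasoned that this chain would allow one geometry only, a cyclic arrangement with the new bond forming as the old one broke. It expected C4 to become roughly tetrahedral, with partial bonds to both heteroatoms at once. The forecaster argued that the cyanomethyl group should make C4 a better acceptor for the nitrogen lone pair. It also thought that the acyl fragment would hold on to O3 less willingly. That should make the transfer easier than for a plain acetyl group. Against this, the forecaster judged that the imine nitrogen would be only moderately nucleophilic. It also expected poor alignment between the attacking lone pair and the carbonyl antibonding orbital. The forecaster concluded that these opposing effects would settle the barrier at a single estimate. For the saddle point it guessed one length for the partly formed N8-C4 and another for the stretched O3-C4. The forecaster pictured C4 roughly midway between its two heteroatom partners, and it called that transition state central.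

Turning to energies, barriers are counted from the reactant at its lowest located minimum; unless something else is named they are given in electronic energy, in the gas phase, at ωB97X-D/def2-SVP//B3LYP-D3(BJ)/def2-SVP. Between the two sides of the drawing the calculation sets a -19.4 kcal/mol reaction energy in electronic energy between the separate, relaxed molecules of the two sides at ωB97X-D/def2-SVP//B3LYP-D3(BJ)/def2-SVP in the gas phase. Its saddle point has a single imaginary frequency of 326i cm-1, and the path runs in one stage. Reaching that saddle point means crossing a barrier in electronic energy above the reactant at its lowest located minimum at ωB97X-D/def2-SVP//B3LYP-D3(BJ)/def2-SVP in the gas phase that comes to 15.8 kcal/mol. The blind forecast of 27.0 kcal/mol for the barrier in electronic energy above the reactant at its lowest located minimum at ωB97X-D/def2-SVP//B3LYP-D3(BJ)/def2-SVP in the gas phase lies 11.2 kcal/mol over the calculated value.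

The geometry comes next. The forming bond ends with an N8-C4 distance of 1.41 Å at the product end of the path, and the optimised saddle point has an N8-C4 distance of 1.82 Å at the transition state. The forecast of 1.90 Å for N8-C4 is 0.08 Å longer than the calculated value and counts as a hit. The path opens with an O3-C4 distance of 1.36 Å at the reactant end of the path, and the same saddle point shows an O3-C4 distance of 1.64 Å at the transition state. On the oxygen side, the forecast of 1.72 Å for O3-C4 is 0.08 Å longer than the calculated value and counts as a hit.

For bonding and charge, the bond orders are of Wiberg's kind, in the IAO basis and the charges are IAO charges, at B3LYP-D3(BJ)/def2-SVP. The computed structure shows N8-C4 with a bond order of 0.48 at the transition state and O3-C4 with a bond order of 0.58. The other two bonds of the chain stand with C5-O3 with a bond order of 1.24 and C5-N8 with a bond order of 1.57. On the atoms, the calculation sets -0.32 e on O3 at the reactant end of the path beside -0.40 e on O3 at the transition state. For the nitrogen it pairs -0.32 e on N8 at the reactant end of the path with -0.25 e on N8 at the transition state. At the carbonyl carbon the pair is 0.54 e on C4 at the reactant end of the path and 0.50 e on C4 at the transition state.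

N8-C4 makes up 53% of the stretching of the two forming and breaking bonds in the imaginary mode, and O3-C4 makes up 47% of the stretching of the two forming and breaking bonds in the imaginary mode. The two bonds carry a synchronicity of 0.99 at the transition state. N8-C4 stands at 43% of its change in bond order at the transition state, and O3-C4 stands at 43% of its change in bond order. The blind forecast that the transition state would be central holds: the saddle point is central.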